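The step as drawn: `CCC(=O)[N-:2][N+:9](C)=[CH2:4].N#CC[C:1]#[CH:6]>>CCC(=O)[N:2]1[N:9](C)[CH2:4][CH:6]=[C:1]1CC#N`.

The step drawn here, read from left to right, is a 1,3-dipolar cycloaddition of an azomethine imine to an alkyne.

Two new bonds have to be made, C4-C6 and N2-C1, and no atom pair loses its bond altogether. What gives way is multiple bonding: C4-N9 drops to a single bond, and C6-C1 changes from a triple bond to a double bond. Two molecules stand on the left. The azomethine imine is a chain of three atoms, N2, N9 and C4. N2 carries the formal negative charge and a propanoyl group, N9 carries the formal positive charge and a methyl group, and C4 is an unsubstituted methylene end. The alkyne has one terminal carbon, C6, which bears a hydrogen, and one internal carbon, C1, which bears a cyanomethyl group. One molecule stands on the right, and it has no formal charges. It holds a five-membered ring with two nitrogen atoms side by side. The new bond N2-C1 puts the propanoyl group and the cyanomethyl group on neighbouring ring atoms, and the new bond C4-C6 joins the methylene end to the hydrogen-bearing alkyne carbon. The ring double bond C6-C1 has the cyanomethyl-bearing carbon at one end, and N2 is an amide nitrogen attached directly to that alkene carbon.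

Geometries, harmonic frequencies and energies are all computed at B3LYP-D3(BJ)/def2-SVP in the gas phase; the class is one in which two molecules become one; both reaction energies are taken between the separate, relaxed molecules of the two sides, the reactant side's energy being taken off the product side's; each species counts as an ideal gas at 1 atm, 298.15 K. A correction of +18.3 kcal/mol leads from this step's reaction energy of -69.3 kcal/mol in electronic energy to -51.0 kcal/mol in free energy. Two molecules end as one, so free motion has turned into vibration: the entropy term alone comes to +14.9 kcal/mol; zero-point energy and thermal enthalpy make up the other +3.4 kcal/mol of the correction. Over 22,021 computed steps of every class in which two molecules become one (up to 28 non-hydrogen atoms), the middle one of the corrections is +18.1 kcal/mol; four in five stay between +16.1 kcal/mol and +19.7 kcal/mol; without a class to go by, the estimate is the electronic reaction energy plus 18.1 kcal/mol, give or take 2.0 kcal/mol. The margin is too narrow for some kinds of joining, though, whose correction is only about 15 kcal/mol. Counting this class alone, 137 steps give a median correction of +18.1 kcal/mol, four in five between +16.6 kcal/mol and +19.4 kcal/mol; the step told here stands inside that range. The class's rule gives a further step's reaction energy in free energy as its electronic reaction energy plus 18.1 kcal/mol, give or take 1.5 kcal/mol, as far as that range reaches from the median; it is the correction's spread that the margin measures: how accurate the reaction energy is at this level is another matter. This step by the coarser rule: -51.2 kcal/mol, against -51.0 kcal/mol from the calculation, a gap of 0.2 kcal/mol, inside that rule's margin of 2.0 kcal/mol. With the class known, -69.3 kcal/mol plus 18.1 kcal/mol comes to -51.2 kcal/mol, which leaves 0.2 kcal/mol to the computed -51.0 kcal/mol, inside the class's margin of 1.5 kcal/mol; here the two rules come equally near.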